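What does the reaction `Cc1ccc([C:2]2=[CH:1][C@@H:5]([SiH3:3])[CH:6]=[CH:7]2)cc1>>Cc1ccc([C:2]2=[CH:7][C@H:6]([SiH3:3])[CH:5]=[CH:1]2)cc1` do along its path, and how high is its barrier?

The drawn reactant is a five-membered carbon ring with two substituents. C5, the one saturated ring carbon, carries the silyl group, Si3, and one hydrogen. C2 carries a benzene ring with a methyl group at its para position. C1 stands between C2 and C5, C6 is the other neighbour of C5, and C7 links C6 to C2. The ring double bonds lie between C1 and C2 and between C6 and C7. In the drawn product the silyl group sits on C6, and the ring double bonds lie between C2 and C7 and between C1 and C5. The aryl group stays on C2. On both sides C2 is one carbon removed from the silylated carbon: through C1 on the left and through C7 on the right.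

The step drawn here, read from left to right, is a [1,5]-sigmatropic shift of a silyl group around a cyclopentadiene ring.

Si3-C6 forms and Si3-C5 breaks. C5-C1 rises to a double bond, C7-C2 rises to a double bond, C6-C7 drops to a single bond and C2-C1 drops to a single bond.

What would one expect from these structures alone? The forecaster inferred that the step would be essentially thermoneutral. That should place the transition state midway along the path. The forecaster expected the two silicon-carbon bonds to be of nearly equal length at the saddle point. Neither bond change should lead the other. The forecaster pictured silicon bridging the carbon it leaves and the carbon it joins. The forecaster reasoned that the ring carbons would carry a delocalised electron system in that arrangement. The forecaster assumed a concerted shift with a single saddle point and no intermediate, so the path should run in one stage. The forecaster reasoned that silicon would migrate easily because its large and diffuse valence orbitals would tolerate a bridging arrangement. The forecaster argued that the weak carbon-silicon bond would let the bonding electrons slide into the ring. The aryl group on C2 should lower the barrier only slightly because it would conjugate mildly with the developing ring system.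

Now the path itself. For all that follows, unless something else is named, an energy here is an electronic energy at B3LYP-D3(BJ)/def2-SVP in the gas phase, and a barrier is counted from the minimum at the reactant end of the path. By bond order is meant the Wiberg bond order in the IAO basis, by charge the IAO charge.

The atoms to watch are silicon and its two ring carbons, C5 and C6. 27% into the stretch of the path in which the bonds change, the electronic energy at B3LYP-D3(BJ)/def2-SVP in the gas phase stands at 8.6 kcal/mol above the minimum at the reactant end of the path; Si3-C6 is 2.37 Å long (bond order 0.16), Si3-C5 is 1.99 Å long (0.70).

Where does the transition state lie? The transition state lies at 50% of the stretch of the path in which the bonds change. Which distances does silicon have to C5 and C6 at that point? 50% into the stretch of the path in which the bonds change, the electronic energy at B3LYP-D3(BJ)/def2-SVP in the gas phase stands at 14.4 kcal/mol above the minimum at the reactant end of the path; Si3-C6 is 2.16 Å long (bond order 0.43), Si3-C5 is 2.16 Å long (0.43). As to its position, the blind forecast that the transition state would be central holds: judged by how far the bond changes have come, the transition state is central.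

How high is the saddle point? The calculation gives a 14.4 kcal/mol barrier in electronic energy above the minimum at the reactant end of the path at B3LYP-D3(BJ)/def2-SVP in the gas phase. Beside it stands a 12.9 kcal/mol barrier in electronic energy above the minimum at the reactant end of the path at ωB97M-V/def2-TZVP//B3LYP-D3(BJ)/def2-SVP in the gas phase. The blind forecast of 15.0 kcal/mol for the barrier in electronic energy above the minimum at the reactant end of the path at B3LYP-D3(BJ)/def2-SVP in the gas phase was 0.6 kcal/mol too high, which counts as a hit.

Do the two silicon-carbon bonds change together or one after the other? Si3-C6 is half changed at 50% of the stretch of the path in which the bonds change, and Si3-C5 is half changed at 50% of that stretch. The blind forecast that the two bonds would change together along the path is left without a verdict here.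

The same two distances are what to read next, on the other side of the saddle point. 97% into the stretch of the path in which the bonds change, the electronic energy at B3LYP-D3(BJ)/def2-SVP in the gas phase stands at 2.6 kcal/mol above the minimum at the reactant end of the path; Si3-C6 is 1.94 Å long (bond order 0.77), Si3-C5 is 2.56 Å long (0.07). The point at 97% of that stretch is not the path's end: its energy stands 2.7 kcal/mol above the minimum at the product end of the path. The step has a -0.1 kcal/mol reaction energy in electronic energy between the minima at the two ends of the path at B3LYP-D3(BJ)/def2-SVP in the gas phase. The blind forecast that the path would run in one stage holds: the path runs in one stage.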